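In `CC(=O)O[C:3]1=[CH:4][C:8](=O)[C@H:6]1C#N` the ring has four atoms, C3, C4, C8 and C6, and the groups sit right at the reacting atoms: C6 bears a cyano group and one hydrogen, C8 bears the ketone oxygen, and C3, the ring neighbour of C6, bears an acetoxy group through its oxygen. The ring double bond lies between C3 and C4, which puts the acetoxy group on an alkene carbon. On the other side stands `CC(=O)O/[C:3]([CH:4]=[C:8]=O)=[CH:6]\C#N`, which has no ring: it is an open chain with a ketene at its C8 end and a cyano-bearing alkene at its C6 end.

As drawn, from left to right, this step is an electrocyclic ring opening of a cyclobutenone to a vinylketene.

The bond that is gone on the product side is C8-C6, the ring bond between the ketone carbon and the carbon that bears the cyano group. No two atoms that stand apart in the reactant are joined in the product. The remaining change lies in the drawn bond orders along the chain. C8-C4 rises to a double bond, and with the oxygen on C8 this gives the ketene. C4-C3 drops to a single bond. C3-C6 rises to a double bond. C6 is a stereocentre in the reactant, and in the product it is an alkene carbon, with no stereocentre left in the molecule. Across C3-C6 the product is drawn with the cyano group on the same side as the acetoxy oxygen.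

Throughout this class one molecule becomes another; each reaction energy is the difference between the minima at the two ends of the path: what the product side has, less what the reactant side has; the level is B3LYP-D3(BJ)/def2-SVP in the gas phase, for geometries and harmonic frequencies too. The correction of this step is -1.0 kcal/mol: its reaction energy is -5.3 kcal/mol in electronic energy and -6.3 kcal/mol with zero-point energy. With the count of molecules unchanged no vibration is won from free motion or lost to it; each vibration holds zero-point energy even at absolute zero, and the correction comes from how stiff the vibrations are on either side. Over all 550 computed steps in which one molecule becomes another, whatever their class, none larger than 23 non-hydrogen atoms, around a median of +0.3 kcal/mol, four in five of the corrections lie from -1.0 kcal/mol to +2.1 kcal/mol; for any such step of a class not counted here the electronic reaction energy stands as the estimate; margin 1.8 kcal/mol. In this one class 127 steps are counted: median correction -0.9 kcal/mol, four fifths of them between -1.3 kcal/mol and -0.5 kcal/mol; this step's own correction lies inside that range. To estimate the reaction energy with zero-point energy of a further step of this class, take 0.9 kcal/mol off its electronic reaction energy and allow 0.4 kcal/mol, that range's farthest reach from its median; what the margin covers is the correction's spread, not the error of a reaction energy. Here the rule by the count of molecules leaves -5.3 kcal/mol as it stands, and the calculation gives -6.3 kcal/mol: a gap of 1.0 kcal/mol, inside that rule's margin of 1.8 kcal/mol. The class's rule on this step: -5.3 kcal/mol less 0.9 kcal/mol gives -6.2 kcal/mol, 0.1 kcal/mol from the computed -6.3 kcal/mol, inside the class's margin of 0.4 kcal/mol; the nearer estimate is the class's.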